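Start with the drawn reactant, `[H]/[O+:6]=[C-:8]\[CH2:5]C(N)=O`. C8 carries only two neighbours: the hydroxyl oxygen O6 on one side and C5 on the other, and it is written with a formal negative charge against a positive one on O6. C5 is a methylene carbon. It holds H5 and one further hydrogen, and its remaining neighbour is the carbonyl carbon of a primary amide group. In the product, `NC(=O)/[CH:5]=[CH:8]\[OH:6]`, the formal charges are gone, O6 is an ordinary hydroxyl oxygen, and the amide group is untouched.

Reading one drawing against the other gives the bookkeeping. C5-H5 breaks. C8-H5 forms. C8-C5 rises to a double bond, and C8-O6 drops to a single bond. H5 moves from one carbon to the carbon next door, so at the saddle point the reacting atoms C5, C8 and H5 form a ring of three atoms.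

The saddle point and the minima on both sides of it were optimised at B3LYP-D3(BJ)/def2-SVP; each other level is a single point on those geometries. How high is the climb for this hydrogen shift, and how much does the number move when the level changes?

A word on conventions comes in here: what follows is electronic energy at B3LYP-D3(BJ)/def2-SVP in the gas phase wherever nothing else is named, with each barrier counted from the minimum at the reactant end of the path. For the hop of H5 the calculation gives a barrier of 25.0 kcal/mol in electronic energy above the minimum at the reactant end of the path at B3LYP-D3(BJ)/def2-SVP in the gas phase. Across the whole step it gives a reaction energy of -54.8 kcal/mol in electronic energy between the minima at the two ends of the path at B3LYP-D3(BJ)/def2-SVP in the gas phase.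

Next comes the same functional with its dispersion term left off, for which the calculation gives a barrier of 24.7 kcal/mol in electronic energy above the minimum at the reactant end of the path at B3LYP/def2-SVP//B3LYP-D3(BJ)/def2-SVP in the gas phase. As for that term, at B3LYP-D3(BJ)/def2-SVP, in electronic energy, the D3(BJ) dispersion term moves the barrier, counted from the minimum at the reactant end of the path, by 0.3 kcal/mol, which counts as about the same. The energy of the whole step is then a reaction energy of -54.8 kcal/mol in electronic energy between the minima at the two ends of the path at B3LYP/def2-SVP//B3LYP-D3(BJ)/def2-SVP in the gas phase.

Then the other functional, with its own basis set. Here the calculation gives a barrier of 26.0 kcal/mol in electronic energy above the minimum at the reactant end of the path at M06-2X/def2-TZVP//B3LYP-D3(BJ)/def2-SVP in the gas phase, and for the step as a whole a reaction energy of -52.7 kcal/mol in electronic energy between the minima at the two ends of the path at M06-2X/def2-TZVP//B3LYP-D3(BJ)/def2-SVP in the gas phase. Set against the level of the geometries, going from B3LYP-D3(BJ)/def2-SVP to M06-2X/def2-TZVP//B3LYP-D3(BJ)/def2-SVP, in electronic energy in the gas phase, moves the barrier, counted from the minimum at the reactant end of the path, by 0.9 kcal/mol, which counts as about the same.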